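Methyl member: `C/[CH:9]=[N+:1](/C)[O-:2].FC(F)(F)[N:4]=[CH2:5]>>C[C@H:9]1[N:1](C)[O:2][CH2:5][N:4]1C(F)(F)F`

Vinyl member: `C=C/[CH:9]=[N+:1](/C)[O-:2].FC(F)(F)[N:4]=[CH2:5]>>C=C[C@H:9]1[N:1](C)[O:2][CH2:5][N:4]1C(F)(F)F`

One class holds both reactions shown: taken from left to right as drawn, either one is a 1,3-dipolar cycloaddition of a nitrone to an imine.

Same in both: the left-hand side holds two separate molecules, and one of them is the identical imine, with N4 double-bonded to the methylene carbon C5 and a trifluoromethyl group on N4. The other molecule is a nitrone: C9 is double-bonded to N1, N1 carries a positive formal charge, a methyl group and O2, and O2 carries the negative formal charge. The right-hand side is one neutral molecule with a ring of five atoms, running C9, N1, O2, C5, N4 and back to C9. New on the right: C9-N4 forms and O2-C5 forms. C9-N1 drops to a single bond, and N4-C5 drops to a single bond; those two double bonds are gone, and so are the formal charges on N1 and O2. Now the one change between the members: the group on C9, a methyl group in the methyl member and a vinyl group in the vinyl member. On the left it sits directly on C9, a carbon of the double bond to N1. On the right it sits directly on C9 as a ring atom, the carbon that holds the new bond to N4.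

In the solvent model no structure is relaxed again: reactants and products stand as optimised in the gas phase; for both members the reaction energy is taken between the separate, relaxed molecules of the two sides, right-hand side less left-hand side; reaction energies are ranked with their signs, the more negative being the lower, and not ranked at 1.0 kcal/mol or less apart; the four reaction energies are electronic energies, computed at B3LYP-D3(BJ)/def2-SVP.

For the reaction energy in the gas phase the calculation returns -28.3 kcal/mol for the methyl member and -21.2 kcal/mol for the vinyl member; the methyl member's reaction energy is the lower of the two, by 7.1 kcal/mol.

In a conductor-like polarizable continuum model of toluene the methyl member shows a reaction energy of -25.3 kcal/mol, the vinyl member one of -18.5 kcal/mol; the two differ by 6.8 kcal/mol, with the methyl member the lower.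

The difference, the vinyl member's reaction energy less the methyl member's, is itself a reaction energy: that of a formal exchange, the vinyl member's reaction run forwards and the methyl member's run backwards.

From the gas phase to the conductor-like model of toluene, +3.0 kcal/mol is the shift of the methyl member's reaction energy and +2.7 kcal/mol that of the vinyl member's; with its sign, the difference is +7.1 kcal/mol before and +6.8 kcal/mol after the change, 0.3 kcal/mol apart.

From 44 reactions of this class 30 pairs were formed and counted: the median sizes are 2.5 kcal/mol for the shift of a reaction energy and 0.2 kcal/mol for the change of a difference; in eight pairs out of ten the change stays at 0.3 kcal/mol or less; a lower member can be named in the gas phase in 23 pairs: in the conductor-like model of toluene the same member is lower in 21, the other in none, and the call is too close in 2; this pair is part of that count.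

On a further pair from this class, estimate the difference in the conductor-like model of toluene by the one in the gas phase; eight times out of ten the two lie within 0.3 kcal/mol; the lower member stays the lower in 21 of 23 pairs that can be ranked; single reaction energies are shifted at least twice as much, 2.5 kcal/mol against 0.2 kcal/mol in the median; the accuracy of the continuum model is not what these counts test.

Carried over unchanged, this pair's difference would be off by 0.3 kcal/mol, within the 0.3 kcal/mol allowed; in the gas phase as in the conductor-like model of toluene, the lower reaction energy belongs to the methyl member.

How often such an estimate holds was counted on some computed cases of the class; for further cases it may hold less often.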